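`O=[C:3]1[CH2:8][CH:7]=[CH:2][C@H:6](C2CCCC2)[O:9]1>>O=[C:3]=[O:9].C1CCC(/[CH:6]=[CH:2]/[CH:7]=[CH2:8])C1`

`COC(=O)c1ccc([C@H:6]2[CH:2]=[CH:7][CH2:8][C:3](=O)[O:9]2)cc1>>COC(=O)c1ccc(/[CH:6]=[CH:2]/[CH:7]=[CH2:8])cc1.O=[C:3]=[O:9]`

The two reactions drawn here belong to one class: read from left to right, each is a retro-hetero-Diels-Alder loss of carbon dioxide from a 3,6-dihydro-2-pyranone to a diene.

The one change between the two structures lies on C6: the cyclopentyl member carries a saturated five-membered carbocycle there, and the 4-(methoxycarbonyl)phenyl member carries a benzene ring with a methyl ester at the position para to C6. The rest of the drawing is shared. Each molecule is a six-membered lactone whose ring runs O9, C3, C8, C7, C2, C6 and back to O9. C3 is the lactone carbonyl carbon, C8 is a methylene, C7 and C2 are the ends of the ring double bond, and C6 is a stereocentre bearing one hydrogen, the ring oxygen O9 and the varied group.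

In both members, C8-C3 and C6-O9 break, and the ring comes apart into two molecules. No bond forms between atoms that were unconnected in the reactant. C8-C7 rises to a double bond, C2-C6 rises to a double bond, O9-C3 rises to a double bond, and C7-C2 drops to a single bond. The varied group is bonded directly to C6, an atom of the breaking carbon-oxygen bond and an end of the new C2-C6 double bond. The products are carbon dioxide, built from C3, O9 and the carbonyl oxygen, and a diene with the chain C6, C2, C7, C8, which has a terminal methylene at C8, an E double bond between C6 and C2, and the varied group on C6.

No structure is optimised anew for either level: the geometries are those of B3LYP-D3(BJ)/def2-SVP; the numbers compared are electronic energies in the gas phase; a barrier means, for both members, the height above the reactant at its lowest located minimum; two barriers that lie 1.0 kcal/mol or less apart count as too close to call.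

The cyclopentyl member's barrier stands at 43.6 kcal/mol and the 4-(methoxycarbonyl)phenyl member's at 39.7 kcal/mol at M06-2X/def2-TZVP: the two lie 3.9 kcal/mol apart, and the 4-(methoxycarbonyl)phenyl member has the lower barrier.

For the cyclopentyl member the barrier at ωB97M-V/def2-TZVP is 42.5 kcal/mol, for the 4-(methoxycarbonyl)phenyl member it is 38.7 kcal/mol; the 4-(methoxycarbonyl)phenyl member's is the lower by 3.8 kcal/mol.

The cyclopentyl member's barrier moves by -1.1 kcal/mol from M06-2X/def2-TZVP to ωB97M-V/def2-TZVP, the 4-(methoxycarbonyl)phenyl member's by -1.0 kcal/mol; taken as the 4-(methoxycarbonyl)phenyl member's barrier less the cyclopentyl member's, the gap is -3.9 kcal/mol at M06-2X/def2-TZVP and -3.8 kcal/mol at ωB97M-V/def2-TZVP, a move of 0.1 kcal/mol.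

Taking the counted pairs of the class together, 387 pairs of 306 reactions, by size, the median move is 1.5 kcal/mol for a barrier and 0.2 kcal/mol for a gap, and eight gaps of ten move by 0.4 kcal/mol or less; 255 of the pairs have a gap that is called at M06-2X/def2-TZVP: at ωB97M-V/def2-TZVP the order is kept in 243 of these, turned round in none and too close to call in 12; this pair is among those counted.

Turning to a further pair of the class, carry the gap over from M06-2X/def2-TZVP to ωB97M-V/def2-TZVP unchanged and allow 0.4 kcal/mol, which covers eight cases of ten; a barrier by itself moves by 1.5 kcal/mol in the median, at least twice as far as a gap (0.2 kcal/mol); these numbers are on the change of level alone, not on how true either level is.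

This pair's own move of the gap, 0.1 kcal/mol, lies within the 0.4 kcal/mol that covers eight cases of ten; the pair's order holds: the 4-(methoxycarbonyl)phenyl member has the lower barrier at M06-2X/def2-TZVP and at ωB97M-V/def2-TZVP.

How often such an estimate holds was counted on some computed cases of the class; for further cases it may hold less often.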